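The labelled reactant, `CO[C@@:8]12[CH:9]=[CH:3][C@@H:11]([CH2:2][CH2:4]1)[C:7](C#N)=[CH:5]2`, carries a methoxy group on the bridgehead C8 and a hydrogen on the bridgehead C11. The cyano group stands on C7, next to C11. C5 links C7 to C8, with a double bond between C7 and C5, and a second double bond joins C9 and C3. The two-carbon bridge runs from C8 through C4 and C2 to C11. The step as drawn is `CO[C@@:8]12[CH:9]=[CH:3][C@@H:11]([CH2:2][CH2:4]1)[C:7](C#N)=[CH:5]2>>CO[c:8]1[cH:9][cH:3][cH:11][c:7](C#N)[cH:5]1.[CH2:2]=[CH2:4]`. As drawn, from left to right, this step is a retro-Diels-Alder loss of an alkene from a bicyclooctadiene to an arene. On the drawn structures C8-C4 and C11-C2 break, C2-C4 rises to a double bond, and C8, C9, C3, C11, C7 and C5 make up the ring of the arene.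

The forecaster reasoned that two sigma bonds would have to stretch substantially before the new ring gave any return, and it judged the barrier by that cost. The two bonds were not expected to be equivalent. The forecaster reasoned that the lone pair of the methoxy oxygen would stabilise developing radical or cationic character at C8. A fully substituted carbon should also form a weaker bond. C7 should offer C11 only weaker conjugative stabilization. So C8-C4 should stretch ahead of C11-C2. Both bonds should still break through a single saddle, in one continuous stage with no intermediate. The forecaster reasoned that a product side so much lower in energy would keep the transition state from being late, and it concluded that both bonds would still need partial cleavage. A central transition state should result.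

The calculation now takes up the path. Unless something else is named, an energy here is an electronic energy at B3LYP-D3(BJ)/def2-SVP in the gas phase and a barrier is counted from the minimum at the reactant end of the path. The bond orders are of Wiberg's kind, in the IAO basis. The two bonds to watch are C8-C4 and C11-C2. The point at 1% of the stretch of the path in which the bonds change has an electronic energy at B3LYP-D3(BJ)/def2-SVP in the gas phase of 5.2 kcal/mol above the minimum at the reactant end of the path, with 1.73 Å for C8-C4 (bond order 0.85), 1.60 Å for C11-C2 (0.93).

Where does the transition state lie? The transition state is reached at 46% of the stretch of the path in which the bonds change. The blind forecast that the transition state would be central holds: early or late is judged here by the bond orders: on average the two breaking bonds have come 51% of their way at the transition state (early under 40%, late over 60%), which makes it central; the place on the way, in per cent of the stretch, is a second measure.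

How high does the path climb? The calculation gives a barrier of 32.5 kcal/mol at ωB97M-V/def2-TZVP//B3LYP-D3(BJ)/def2-SVP in the gas phase, in electronic energy, above the minimum at the reactant end of the path. Beside it stands a barrier of 25.1 kcal/mol at B3LYP-D3(BJ)/def2-SVP in the gas phase, in electronic energy, above the minimum at the reactant end of the path. The blind forecast of 36.0 kcal/mol for the barrier in electronic energy above the minimum at the reactant end of the path at B3LYP-D3(BJ)/def2-SVP in the gas phase turned out 10.9 kcal/mol too high.

Now the sequence. The blind forecast that C8-C4 would change before C11-C2 along the path has the numbers leaning in its favour: they put C8-C4 ahead, though not by enough on every measure for a firm call. The forecast that the path would run in one stage holds: along the path the bonds change in one stage.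

Past the saddle, C8-C4 and C11-C2 remain the bonds to read. The point at 95% of the stretch of the path in which the bonds change has an electronic energy at B3LYP-D3(BJ)/def2-SVP in the gas phase of 5.3 kcal/mol above the minimum at the reactant end of the path, with 2.60 Å for C8-C4 (bond order 0.05), 2.54 Å for C11-C2 (0.07). From the point at 95% of that stretch the energy has 14.5 kcal/mol yet to fall to the minimum at the product end of the path. The step has a -9.2 kcal/mol reaction energy at B3LYP-D3(BJ)/def2-SVP in the gas phase, in electronic energy, between the minima at the two ends of the path.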